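`C[C:5]#[N+:4][S-:2].CC(C)(C)[C:7]#[CH:3]>>CC(C)(C)[c:7]1[c:5](C)[n:4][s:2][cH:3]1`

`Brc1ccc([C:5]#[N+:4][S-:2])cc1.CC(C)(C)[C:7]#[CH:3]>>CC(C)(C)[c:7]1[c:5](-c2ccc(Br)cc2)[n:4][s:2][cH:3]1`

The two reactions shown share their class: either one, taken from left to right as drawn, is a 1,3-dipolar cycloaddition of a nitrile sulfide to an alkyne.

One group separates the two drawings: where the methyl member has a methyl group, the 4-bromophenyl member has a 4-bromophenyl group. On the left-hand side of each reaction stand two separate molecules. One is the nitrile sulfide, a chain of C5, N4 and S2 with a triple bond between C5 and N4, a positive formal charge on N4 and a negative formal charge on S2. The other is the alkyne, with a triple bond between C7 and C3, a tert-butyl group on C7 and a hydrogen on C3. On the right-hand side stands one molecule, a five-membered ring of C5, N4, S2, C3 and C7 with no formal charges. The right-hand side has two bonds that the left-hand side has not: C5-C7 forms and S2-C3 forms. No link between two atoms is gone; C5-N4 and C7-C3, triple bonds on the left, are ring bonds on the right. The changed group sits directly on C5, an atom whose bonds change, on both sides: on the left it is bonded to the nitrile carbon, on the right to the ring carbon that is joined to C7. In the 4-bromophenyl member the bromine lies further off, on the benzene ring carbon opposite the one attached to C5.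

Reaction energies are ranked with their signs, the more negative being the lower, and not ranked at 1.0 kcal/mol or less apart; at neither level is a structure relaxed again: reactants and products stand as optimised at B3LYP-D3(BJ)/def2-SVP; only the level changes; the reaction energies stay electronic and in the gas phase; right-hand side less left-hand side, taken between the separate, relaxed molecules of the two sides: that is either member's reaction energy.

For the reaction energy at B3LYP/def2-SVP the calculation returns -67.5 kcal/mol for the methyl member and -62.4 kcal/mol for the 4-bromophenyl member; the difference comes to 5.1 kcal/mol, and the lower value belongs to the methyl member.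

Taken at B3LYP-D3(BJ)/def2-SVP, the reaction energy is -76.7 kcal/mol in the methyl member's case and -73.9 kcal/mol in the 4-bromophenyl member's: a difference of 2.8 kcal/mol, and the methyl member lies lower.

Run the 4-bromophenyl member's reaction forwards and the methyl member's backwards, on paper: the energy of that exchange is the 4-bromophenyl member's reaction energy less the methyl member's.

On going from B3LYP/def2-SVP to B3LYP-D3(BJ)/def2-SVP the reaction energy of the methyl member shifts by -9.2 kcal/mol, the one of the 4-bromophenyl member by -11.5 kcal/mol: the difference goes from +5.1 kcal/mol to +2.8 kcal/mol, a change of 2.3 kcal/mol.

Within the class (363 counted pairs from 281 reactions), the median shift of a reaction energy is 8.2 kcal/mol in size, the median change of a difference 0.3 kcal/mol; eight in ten differences change by 0.9 kcal/mol or less; for the 216 pairs that can be ranked at B3LYP/def2-SVP, the ranking at B3LYP-D3(BJ)/def2-SVP is the same in 176, reversed in none and too close to call in 40; this pair is part of that count.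

In the case of one more pair from this class, carry the difference at B3LYP/def2-SVP over unchanged; eight times out of ten the difference at B3LYP-D3(BJ)/def2-SVP lies within 0.9 kcal/mol of that; in 176 of the 216 ranked pairs the lower member stays the same; one reaction energy alone shifts by 8.2 kcal/mol in the median, at least double the 0.3 kcal/mol of a difference; whether either level is right in itself, these counts do not say.

For this pair the rule is off by 2.3 kcal/mol, a miss outside the 0.9 kcal/mol that covers eight pairs in ten; at B3LYP/def2-SVP as at B3LYP-D3(BJ)/def2-SVP, the lower reaction energy belongs to the methyl member.

How often such an estimate holds was counted on some computed cases of the class; for further cases it may hold less often.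

On the same geometries the more reliable ωB97M-V/def2-TZVP gives reaction energies of -81.8 kcal/mol for the methyl member and -81.9 kcal/mol for the 4-bromophenyl member. By those values the two reaction energies are too close to rank.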